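`C[S@@:8](=[O:6])[C@:2](C)(c1ccc([N+](=O)[O-])cc1)[CH3:5]`

At the sulfur S8 of the sulfoxide, three partners are drawn: a methyl group, the oxygen O6 and the carbon C2. C2 in turn bears a methyl group of its own, a para-nitrophenyl ring and the methyl carbon C5, and it carries no hydrogen. C5 has three hydrogens, one of them named H5. The step as drawn is `C[S@@:8](=[O:6])[C@:2](C)(c1ccc([N+](=O)[O-])cc1)[CH3:5]>>C[S:8][OH:6].C[C:2](c1ccc([N+](=O)[O-])cc1)=[CH2:5]`. The step drawn here, read from left to right, is a sulfoxide syn elimination. The left side holds one molecule and the right side two, a sulfenic acid and an alkene. Read along the reacting atoms, the reactant is a chain: O6 is bonded to S8, S8 to C2, C2 to C5 and C5 to H5. Two bonds break, H5-C5 and C2-S8, and one forms, H5-O6, which joins the two ends of that chain. H5 passes from C5 to O6. C5-C2 rises to a double bond. The sulfur-oxygen bond is drawn double on the left and single on the right. In the sulfenic acid S8 has two neighbours, its methyl group and O6, and O6 bears the former H5. In the alkene C5 is a methylene end, and C2 bears the methyl group and the para-nitrophenyl ring. No structure was relaxed in a solvent model: each such model acts on the gas-phase geometries as they are; the barriers told here are electronic energies, all at B3LYP-D3(BJ)/def2-SVP; barriers are heights above the reactant at its lowest located minimum. The barrier of this step is 18.9 kcal/mol in the gas phase, 19.9 kcal/mol in a conductor-like polarizable continuum model of toluene; that makes a shift of +1.0 kcal/mol. In the class as counted, 106 steps, the median of the shifts is +1.1 kcal/mol, and +0.4 kcal/mol to +1.6 kcal/mol is the span of eight in ten; this step is one of the counted; it lies within that span. As for a further step of this class, its barrier in the gas phase plus 1.1 kcal/mol stands for the one in the conductor-like model of toluene; the margin that goes with the estimate is 0.7 kcal/mol, the span's greatest distance from the median; what the margin covers is the shift's spread among the counted steps, not a model's error; at 0.7 kcal/mol the margin is over half of the median's 1.1 kcal/mol: the rule says which way the barrier shifts rather than how far. For the step at hand, 18.9 kcal/mol plus 1.1 kcal/mol gives 20.0 kcal/mol; the barrier computed in the conductor-like model of toluene is 19.9 kcal/mol, a distance of 0.1 kcal/mol, inside the margin; with nothing added the gap would be 1.0 kcal/mol. This step's gas-phase barrier is better taken from ωB97M-V/def2-TZVP, which on the same geometries gives 34.0 kcal/mol.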